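What did the forecaster have in front of it? Only the drawn structures, the list of bonds that change, the method and the medium. No energy, no geometry, no frequency. I start from the same place.

The reactant is `[H]/N=[N+:9]1/C(=N/[H])[CH-:8][CH2:2]1`. I read it slowly. A four-membered ring. N9 sits in it with a formal positive charge and carries an exocyclic nitrogen by a double bond. C8 sits in it with a formal negative charge. C2 is the methylene carbon of the ring and is joined to both C8 and N9. The fourth ring atom is a carbon with an exocyclic imine group.

The product is `[H]/N=C([CH:8]=[CH2:2])/[N:9]=N/[H]`. An open chain, drawn without formal charges. C8 and C2 are now a vinyl group. N9 is part of a nitrogen-nitrogen double bond at the other side of the imine carbon.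

So the bookkeeping is short. C2-N9 breaks. C8-C2 rises to a double bond. The ring is gone.

Now the forecaster's reasoning. The forecaster pictured the lone pair on C8 pushing toward C2 while the electron pair of the breaking bond would collapse onto N9. It reasoned that this should quench both formal charges and open the small ring in one motion. The forecaster judged that the energy should therefore run steeply down almost as soon as the bond begins to stretch. The forecaster concluded that only a small climb would be needed. It reasoned that the saddle point should come early, with the breaking bond expected to be stretched only in part from a normal single bond.

That is the expectation. Now I go through the calculation, item by item.

Geometry comes before anything else. The optimised reactant has C2-N9 measuring 1.50 Å at the reactant end of the path. At the saddle point I find C2-N9 measuring 1.82 Å at the transition state. On this length, the forecast of 1.90 Å for C2-N9 was 0.08 Å too long, which counts as a hit. The saddle point itself carries a single imaginary frequency of 545i cm-1.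

Next I ask how the electrons have moved. A convention is needed: charges are IAO charges and bond orders are Wiberg bond orders in the IAO basis, at B3LYP-D3(BJ)/def2-SVP. The breaking bond appears as C2-N9 with a bond order of 0.60 at the transition state, and its neighbour as C8-C2 with a bond order of 1.25. As a share of the way, C2-N9 has made 35% of its change in bond order. I also note that along the path the bonds change in one stage.

The charges. On nitrogen the calculation has 0.16 e on N9 at the reactant end of the path and 0.05 e on N9 at the transition state. On the methylene carbon it has -0.15 e on C2 at the reactant end of the path and -0.16 e on C2 at the transition state.

Where, then, does the saddle point lie on the path? The blind forecast that the transition state would be early holds: this is an early transition state.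

Energies remain. One more convention: energies are given in electronic energy at ωB97M-V/def2-TZVP//B3LYP-D3(BJ)/def2-SVP in the gas phase, unless something else is named, and a barrier is counted from the minimum at the reactant end of the path. From end to end the step has a reaction energy in electronic energy between the minima at the two ends of the path at ωB97M-V/def2-TZVP//B3LYP-D3(BJ)/def2-SVP in the gas phase that comes to -42.9 kcal/mol. The climb to the saddle point comes out as a 10.7 kcal/mol barrier in electronic energy above the minimum at the reactant end of the path at ωB97M-V/def2-TZVP//B3LYP-D3(BJ)/def2-SVP in the gas phase. Set against that number, the blind forecast of 8.0 kcal/mol for the barrier in electronic energy above the minimum at the reactant end of the path at ωB97M-V/def2-TZVP//B3LYP-D3(BJ)/def2-SVP in the gas phase was 2.7 kcal/mol too low.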